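In `Clc1ccccc1[S@:9]([S:1][CH3:4])=[O:8]>>[CH2:4]=[S:1].Clc1ccccc1[S:9][OH:8]`, H4-O8 forms. H4-C4 breaks, and S1-S9 breaks.

The step drawn here, read from left to right, is a syn elimination of a thiosulfinate over five centres, giving a thiocarbonyl compound and a sulfenic acid.

What is the reactant? It is the thiosulfinate `[CH3:4][S:1][S@:9](=[O:8])c1ccccc1Cl`. S9 carries O8 by a double bond, S1 by a single bond, and a benzene ring with chlorine on the ring carbon next to the one bound to S9. S9 is drawn as a stereocentre. S1 carries the methyl group of C4, and H4 is one of the three hydrogens on that carbon.

What becomes of the reacting atoms? H4 passes from C4 to O8, and S1 leaves S9. C4-S1 rises to a double bond, and S9-O8 drops to a single bond.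

What are the two products? The thiocarbonyl compound is `[CH2:4]=[S:1]`, with two hydrogens on C4 and S1 as its terminal atom. The sulfenic acid is `[OH:8][S:9]c1ccccc1Cl`, in which S9 is bound to the chlorinated ring and to O8.

Barriers are told in electronic energy, at B3LYP-D3(BJ)/def2-SVP; barriers are heights above the reactant at its lowest located minimum; nothing was optimised in a solvent model: the gas-phase geometries are kept, and the energy in such a model is computed on them as they are.

This step has a barrier of 17.5 kcal/mol in the gas phase and one of 18.6 kcal/mol in a conductor-like polarizable continuum model of acetonitrile, and the shift is +1.1 kcal/mol.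

Taking the 89 counted steps of the class together, the median of the shifts is +0.9 kcal/mol, and +0.1 kcal/mol to +1.5 kcal/mol is the span of eight in ten; this step is one of the counted; it lies within that span.

If a further step of this class is in question, add 0.9 kcal/mol to its barrier in the gas phase to estimate the one in the conductor-like model of acetonitrile, the margin being 0.8 kcal/mol, the span's greatest distance from the median; that margin is on the change of medium alone; at 0.8 kcal/mol the margin is over half of the median's 0.9 kcal/mol: the rule says which way the barrier shifts rather than how far.

On the present step 17.5 kcal/mol plus 0.9 kcal/mol comes out at 18.4 kcal/mol; the calculation in the conductor-like model of acetonitrile gives 18.6 kcal/mol, a distance of 0.2 kcal/mol, inside the margin; with nothing added the gap would be 1.1 kcal/mol. Oxidised sulfur needs a larger basis than def2-SVP. With the geometries unchanged, a better level, ωB97M-V/def2-TZVP, gives this step a gas-phase barrier of 28.4 kcal/mol.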